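Let us begin with what the forecaster had on the board: the structures, the bonds that change, the level and the medium. It had no number from the calculation, neither a length nor an energy. Here is the step: `CC(C)[S@:3](=[O:7])[S:8][CH2:6]C(C)(C)C>>CC(C)[S:3][OH:7].CC(C)(C)[CH:6]=[S:8]`. As drawn, from left to right, this step is a syn elimination of a thiosulfinate over five centres, giving a thiocarbonyl compound and a sulfenic acid.

We read the drawing together. S3 carries the isopropyl group and the oxygen O7, and S3 is joined to S8. S8 is joined to C6, and C6 bears the tert-butyl group and H6. Three bonds are marked: H6-O7 forms, while H6-C6 and S8-S3 break. Comparing the two sides, we see that C6-S8 rises to a double bond and S3-O7 drops to a single bond. At the transition state the reacting atoms H6, O7, S3, S8 and C6 make a ring of five atoms.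

Now the forecaster's reasoning, which we keep short. The forecaster reasoned that the sulfur-sulfur bond would be a weak one to break. It argued that the carbon-sulfur double bond should develop readily. The forecaster reasoned that the step should still be uphill because weak bonds in the two products would replace a strong carbon-hydrogen bond. The forecaster judged the barrier from these arguments. The forecaster expected H6 to sit roughly midway in its transfer from C6 to O7. It expected S8-S3 to be stretched yet unsevered. The forecaster concluded that partly advanced changes and a moderately uphill step would place the transition state in the middle of the path.

We turn to the calculation, and we fix our terms before any energy: the setting, unless another is named: electronic energy, ωB97M-V/def2-TZVP//B3LYP-D3(BJ)/def2-SVP, the gas phase, with a barrier measured from the reactant at its lowest located minimum. How high is the pass? In the calculation, keeping the structures of the saddle point and of the minima on both sides as B3LYP-D3(BJ)/def2-SVP gave them, the barrier in electronic energy above the reactant at its lowest located minimum in the gas phase is 17.6 kcal/mol at B3LYP-D3(BJ)/def2-SVP, 20.9 kcal/mol at B3LYP/6-31G(d), 21.2 kcal/mol at B3LYP-D3(BJ)/6-31G(d), 25.8 kcal/mol at M06-2X/def2-TZVP and 27.8 kcal/mol at ωB97M-V/def2-TZVP. The blind forecast of 31.0 kcal/mol for the barrier in electronic energy above the reactant at its lowest located minimum at ωB97M-V/def2-TZVP//B3LYP-D3(BJ)/def2-SVP in the gas phase lies 3.2 kcal/mol over the calculated value.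

For the step as a whole the calculation has a reaction energy of 21.6 kcal/mol in electronic energy between the separate, relaxed molecules of the two sides at ωB97M-V/def2-TZVP//B3LYP-D3(BJ)/def2-SVP in the gas phase. What does a surrounding continuum do to the barrier? Going from the gas phase to a conductor-like polarizable continuum model of acetonitrile at B3LYP-D3(BJ)/def2-SVP, in electronic energy, raises the barrier, counted from the reactant at its lowest located minimum, by 1.1 kcal/mol. Going from the gas phase to the SMD (solvation model based on density) continuum model of toluene at B3LYP-D3(BJ)/def2-SVP, in electronic energy, moves the barrier, counted from the reactant at its lowest located minimum, by 0.1 kcal/mol: the two values count as about the same.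

Now the hydrogen in transit from carbon to oxygen. The optimised structures have H6-O7 measuring 1.20 Å at the transition state and H6-O7 measuring 0.98 Å at the product end of the path. The carbon side opens with H6-C6 measuring 1.10 Å at the reactant end of the path and arrives at H6-C6 measuring 1.40 Å at the transition state. The forecast of 1.38 Å for H6-C6 is 0.02 Å shorter than the calculated value and counts as a hit.

We move across the ring to the two sulfurs. The computed path has S8-S3 measuring 2.26 Å at the reactant end of the path and S8-S3 measuring 2.61 Å at the transition state. The forecast of 2.65 Å for S8-S3 is 0.04 Å longer than the calculated value and counts as a hit.

Lengths are one measure, and bonding is another. The charges are IAO charges and the bond orders are of Wiberg's kind, in the IAO basis, at B3LYP-D3(BJ)/def2-SVP. The three marked bonds carry a bond order of 0.48 for H6-O7 at the transition state, a bond order of 0.40 for H6-C6 and a bond order of 0.40 for S8-S3. The bond order of H6-C6 at the transition state, 0.40, and that of S8-S3, 0.40, are about the same. The two bonds that stay in place carry a bond order of 1.39 for C6-S8 at the transition state and a bond order of 1.09 for S3-O7.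

The sulfur that holds the oxygen shows S3 with a charge of 0.92 e at the reactant end of the path and S3 with a charge of 0.63 e at the transition state. The oxygen itself shows O7 with a charge of -0.79 e at the reactant end of the path and O7 with a charge of -0.64 e at the transition state.

How far has each bond come? H6-C6 has made 59% of its change in bond order, and H6-O7 has made 57% of its change in bond order. H6-C6 and H6-O7 are about equally far along at the transition state, and along the path H6-C6 and H6-O7 change together. S8-S3 has made 51% of its change in bond order at the transition state. On average the three forming and breaking bonds stand at 56% of their change in bond order. Along the path the bonds change in one stage.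

Where on the path does the saddle point sit? The blind forecast that the transition state would be central holds: the saddle point is central.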